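In the step `COC[C:7](=[CH2:1])/[CH:9]=[CH:8]\[CH3:3]>>COC/[C:7]([CH3:1])=[CH:9]/[CH:8]=[CH2:3]`, a methoxymethyl group sits on C7, which also carries the methylene end C1 and the neighbouring C9. C9 and C8 each carry one hydrogen and share a double bond, and with the C7-C1 double bond this makes the reactant `[CH2:1]=[C:7](/[CH:9]=[CH:8]\[CH3:3])COC` a conjugated diene. At the other end of the diene, C8 bears a methyl group, C3, and H3 is one of its three hydrogens. As drawn, C7 and C3 stand on the same side of the double bond between C9 and C8. Counted from C3, the chain runs through C8, C9 and C7 to C1, five carbons in all. H3 thus starts on one end of this chain, and the methylene carbon C1, with its two hydrogens, stands at the other end. The methoxymethyl group stands on an interior carbon of the chain, and its oxygen lies two bonds from C7; its carbon-oxygen bonds are the same on both sides of the arrow. The product `[CH2:3]=[CH:8]/[CH:9]=[C:7](\[CH3:1])COC` tells what has to happen. There C1 is a methyl group and C3 a methylene end, which means that H3 has passed from C3 to C1. One bond forms and one breaks: H3-C1 forms, H3-C3 breaks. The two double bonds each move one position along the chain, and the product is again a conjugated diene. C7 now carries the methyl group C1 and the methoxymethyl group, and C9 carries the vinyl group made up of C8 and C3. As drawn, C1 and C8 stand on the same side of the double bond between C7 and C9. One molecule goes in and one comes out, and neither side bears a formal charge. How high is the barrier to this transfer of H3 between the two ends of the chain? Each number in a solvent rests on single points at the gas-phase geometries, in electronic energy at B3LYP-D3(BJ)/def2-SVP, and is set against the gas phase; the barrier is counted from the minimum at the reactant end of the path; up to 0.5 kcal/mol counts as about the same. The transfer of H3 from C3 to C1 has, in the calculation, a barrier of 32.3 kcal/mol in the gas phase. With the conductor-like model, acetonitrile lowers the barrier by 0.1 kcal/mol; toluene leaves it unchanged to the tenth of a kcal/mol: both count as about the same as in the gas phase. With SMD, acetonitrile lowers the barrier by 0.1 kcal/mol; toluene leaves it unchanged to the tenth of a kcal/mol: both count as about the same as in the gas phase. Which of the two continuum models is used, the conductor-like one or SMD, moves the barrier by no more than 0.5 kcal/mol for either solvent. The charges are IAO charges. The named atoms are the chain carbons C1, C3, C7, C8 and C9 and the hydrogen H3 that passes between the ends; at them H3-C1 forms, H3-C3 breaks, C3-C8 and C9-C7 rise to double bonds, and C8-C9 and C7-C1 drop to single bonds. At the transition state the named atoms bear about as much charge, signs aside, as at the reactant end of the path. In every 100 steps computed alike whose named atoms bear about as much charge, signs aside, at the transition state, acetonitrile in the conductor-like model lowers the barrier in 51, raises it in 16 and leaves it about the same in 33: this step belongs to the 33 with about the same barrier; in SMD acetonitrile leaves this step's barrier about the same.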